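Begin with the drawing, and trust nothing beyond it yet: `[CH2:2](N1C(/C(SC1=S)=C/c1c(c(F)c(F)cc1)F)=O)C(=O)O.[O:6][N:3]1C(=O)c2ccccc2C1=O>>Fc1c(F)ccc(c1F)/C=C1\SC(=S)N([CH:2]C(=O)O)C1=O.c12C(=O)[N:3]([OH:6])C(=O)c1cccc2`. On the left, C2 carries H2, a second hydrogen, a carboxylic acid group and a ring nitrogen. That nitrogen stands in a five-membered ring, between a carbonyl carbon and a thiocarbonyl carbon. The same ring holds a sulfur atom, and its remaining carbon is double-bonded to a carbon with a trifluorinated phenyl ring. In the phthalimide oxyl, O6 is a radical oxygen bonded to N3, and N3 sits between two carbonyl groups.

Now compare the two sides. H2 sits on C2 on the left and on O6 on the right, so C2-H2 breaks and H2-O6 forms. In the product, C2 is a radical carbon.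

As drawn, the step is a hydrogen atom transfer to the phthalimide N-oxyl radical.

What has to be known about the bond that goes? How long is it in the substrate? The optimised structure shows a C2-H2 length of 1.09 Å at the start of the path. And how do C2, H2 and O6 stand at the transition state? The transition state shows H2-O6 at 1.17 Å and C2-H2 at 1.39 Å. What does the new bond measure in the product? The computation shows H2-O6 measuring 0.98 Å at the path's end.

The drawing shows N3-O6 as a single bond on both sides. Does its length stay put? The computed structures have N3-O6 at 1.25 Å at the path's start, an N3-O6 distance of 1.32 Å at the saddle and an N3-O6 distance of 1.36 Å at the product end.

What remains is the cost. For the energies, the measure is gas-phase free energy (low modes after Grimme, 1 atm and 298 K), from the complex of the two partners. OrbMol v2 (a neural network potential) yielded both energies and geometries. The potential approximates ωB97M-V/def2-TZVPD. Every electronic energy holds a correction from a small network trained on similar steps at the potential's target DFT level. How high is the climb? This step has a 28.8 kcal/mol barrier. And how do the two sides compare? The step carries an energy change of 14.5 kcal/mol between the two end minima, with the products together as one complex. The start is one located arrangement of the partners, in one conformer, which need not be the lowest. The drawing leaves out a hydrogen bond from the former H2 to a sulfur (three bonds from C2), present at the end. The thermal terms were taken from the potential without the correction.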